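Look at which groups sit on the reacting atoms in the reaction as drawn: `C1CC1[CH2:6][OH:7].C/[CH:1]=[N:9]/C>>C1CC1[CH:6]=[O:7].C[CH2:1][NH:9]C`. The step drawn here, read from left to right, is an uncatalysed transfer of two hydrogens from an alcohol to an imine. Take the alcohol on the left, cyclopropylmethanol. What does C6 carry? Four neighbours: one atom of the three-membered carbon ring, O7, H6, and a further hydrogen that bears no label. O7 is bonded to C6 and to H7, its hydroxyl hydrogen. Now the imine. What sits on C1? A methyl group and one unnamed hydrogen, and a double bond joins C1 to N9. N9 carries a methyl group of its own and has no hydrogen. You therefore have a ring next to the reacting carbon of the alcohol, and a methyl group on each end of the carbon-nitrogen double bond.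

Which bonds must change? Two bonds break, H6-C6 and O7-H7. Two bonds form, H6-C1 and H7-N9. So the hydrogen from carbon C6 ends up on carbon C1, and the hydroxyl hydrogen ends up on nitrogen N9. What becomes of the heavy atoms? C6-O7 rises to a double bond, and C1-N9 drops to a single bond. The three-membered ring stays as drawn on both sides of the arrow. What do you find on the right? The aldehyde, cyclopropanecarbaldehyde, has a new carbon-oxygen double bond, and C6 now bears the ring and its one remaining hydrogen. The amine, ethylmethylamine, has a new hydrogen on each of two atoms: C1 now bears the former H6, and N9 now bears the former H7. Electronic energies in the gas phase, barriers from the separated molecules; both levels on geometries from B3LYP-D3(BJ)/def2-SVP. The barrier of this step: 25.4 kcal/mol at B3LYP/def2-SVP; 19.5 kcal/mol at B3LYP-D3(BJ)/def2-SVP; the move, -5.9 kcal/mol. That move has a median of -6.5 kcal/mol in its class (76 steps computed alike) and runs from -7.9 kcal/mol to -5.5 kcal/mol in eight of ten: this step lies inside that span. In eight of ten or more of these steps the class's median, added to the barrier at B3LYP/def2-SVP, gave the barrier at B3LYP-D3(BJ)/def2-SVP to within 1.4 kcal/mol: on a next step of the class computed alike allow for that much. This step's own sum, 18.9 kcal/mol, misses its barrier at B3LYP-D3(BJ)/def2-SVP by 0.6 kcal/mol: within the allowance; without the median added the miss is 5.9 kcal/mol; this step is one of the 76 steps counted. This step's barrier is better taken from ωB97M-V/def2-TZVP, which on the same geometries gives 29.6 kcal/mol.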